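The reactant `[H]/[N:9]=[CH:8]/[CH:5]=[C:6](N)N` is an open chain of four reacting atoms. At one end stands the imine nitrogen N9, which bears a hydrogen and is doubly bonded to C8. At the other end stands C6, which carries two amino groups and is doubly bonded to C5. The single bond between C5 and C8 joins the two double bonds. The product `N[C:6]1(N)[C@H:5]2[NH:9][C@H:8]21` keeps that central bond as the edge shared by two three-membered rings, one holding the nitrogen and one made of carbon alone. Two bonds form: C6-C8 closes the carbon ring and C5-N9 closes the nitrogen ring. In the drawn structures C6-C5 drops to a single bond and C8-N9 drops to a single bond.

From the structures alone, the forecaster reasoned that the closure should cost much energy, since two small rings would be built and a conjugated chain would be given up. It reasoned that the barrier should exceed that cost by some margin. The forecaster mistook C6 for the electron-rich end of the chain (the amino groups in fact enrich C5 and N9, and C6 is electron-poor) and pictured C8 as the electrophilic site, so that on this view C6 would reach toward C8 at the outset. It thought that N9 would take up negative charge during this closure and would only then swing onto C5. The forecaster therefore expected a single transition state on a path with two recognisable stages of bond formation. The forecaster argued that the transition state should resemble the cage-like product, so it expected a late position.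

Two conventions are needed for the walk along the path. For energies, unless something else is named, an energy here is an electronic energy at B3LYP-D3(BJ)/def2-SVP in the gas phase, and a barrier is counted from the minimum at the reactant end of the path. For the bonds, by bond order is meant the Wiberg bond order in the IAO basis.

What to look at near the reactant end is the distance across each of the two rings still to be closed. In the computed path, 1% into the stretch of the path in which the bonds change, the electronic energy at B3LYP-D3(BJ)/def2-SVP in the gas phase stands at 31.3 kcal/mol above the minimum at the reactant end of the path; C6-C8 is 2.30 Å long (bond order 0.05), C5-N9 is 2.37 Å long (0.11).

The next thing to ask is where each new bond has come midway through its change. For the carbon ring, C6-C8 reaches half of its change at 63% of the stretch of the path in which the bonds change. For the nitrogen ring, C5-N9 reaches half of its change at 71% of that stretch. As to the sequence, the blind forecast that C6-C8 would change before C5-N9 along the path has the numbers leaning in its favour: they put C6-C8 ahead, though not by enough on every measure for a firm call. On the number of stages, the forecast that the path would run in two stages does not hold: the path runs in one stage.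

The top of the path is the next place to inspect, where the reacting atoms form a ring of four atoms, and the same two distances are the quantities to read there. The calculation finds that 77% into the stretch of the path in which the bonds change, the electronic energy at B3LYP-D3(BJ)/def2-SVP in the gas phase stands at 89.8 kcal/mol above the minimum at the reactant end of the path; C6-C8 is 1.62 Å long (bond order 0.73), C5-N9 is 2.05 Å long (0.64). The blind forecast that the transition state would be late holds: judged by how far the bond changes have come, the transition state is late.

How high is the climb in all? The path's own level yields a barrier in electronic energy above the minimum at the reactant end of the path at B3LYP-D3(BJ)/def2-SVP in the gas phase that comes to 89.8 kcal/mol. A single-point energy on the same geometries leads to a barrier in electronic energy above the minimum at the reactant end of the path at ωB97M-V/def2-TZVP//B3LYP-D3(BJ)/def2-SVP in the gas phase that comes to 88.2 kcal/mol. Regarding the height, the blind forecast of 58.0 kcal/mol for the barrier in electronic energy above the minimum at the reactant end of the path at B3LYP-D3(BJ)/def2-SVP in the gas phase was 31.8 kcal/mol too low.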